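`O=[C:2]1[CH2:1]/[C:5](=C/OC(F)(F)F)[O:7]1`

Start with the groups in this drawing, and you will find a carbonyl on C2, two hydrogens on C1 and an exocyclic carbon-carbon double bond on C5: `O=[C:2]1[CH2:1]/[C:5](=C/OC(F)(F)F)[O:7]1>>O=[C:2]=[O:7].FC(F)(F)OC=[C:5]=[CH2:1]`. As drawn, from left to right, this step is a loss of carbon dioxide from a 4-alkylidene beta-lactone to an allene.

What do you have on the left? You have one molecule, and it contains a four-membered ring. The ring oxygen O7 joins C2 to C5, and C1 is the methylene carbon between those same two carbons. What lies beyond C5? The other carbon of its double bond holds one hydrogen and the trifluoromethoxy group, joined through that group's oxygen.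

And on the right? You have two separate molecules. One is carbon dioxide, `O=[C:2]=[O:7]`, with C2 bonded to O7 and to the carbonyl oxygen. The other is the allene, `[CH2:1]=[C:5]=COC(F)(F)F`, where C5 stands between the methylene carbon C1 and the carbon that holds the trifluoromethoxy group.

Which bonds are gone? C1-C2 breaks, and O7-C5 breaks. What is new on the product side? C1-C5 rises to a double bond, and C2-O7 rises to a double bond.

Only the level of the energy changes: the geometries are those of B3LYP-D3(BJ)/def2-SVP; a reaction energy is the difference between the separate, relaxed molecules of the two sides; the energies are electronic, in the gas phase. At M06-2X/def2-TZVP this step's reaction energy is -1.0 kcal/mol; at ωB97M-V/def2-TZVP it is 0.4 kcal/mol, a shift of +1.4 kcal/mol; the reaction energy's sign turns between the two levels. Within the class, over 60 counted steps, the median shift is +1.5 kcal/mol, with eight of ten between +1.3 kcal/mol and +2.1 kcal/mol; among those counted, this step lies inside that span. For a further step in this class, add 1.5 kcal/mol to the value at M06-2X/def2-TZVP, and the result estimates its reaction energy at ωB97M-V/def2-TZVP, allowing 0.6 kcal/mol, as far as that span reaches from the median; the margin tells how well the one level can stand in for the other in this class, not how accurate either is. On this step: -1.0 kcal/mol plus 1.5 kcal/mol gives 0.5 kcal/mol, where ωB97M-V/def2-TZVP gives 0.4 kcal/mol, a gap of 0.1 kcal/mol, inside the margin.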